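A: Take `C[S@:8](=O)[O:3][CH2:9][C:1]#[C:7]c1ccoc1>>C[S@:8](=O)(=[O:3])[C:7](c1ccoc1)=[C:1]=[CH2:9]`. C7-S8 forms. C9-O3 breaks.

B: And what happens to the atoms between them?

A: C1-C9 rises to a double bond and O3-S8 rises to a double bond, while the triple bond C7-C1 becomes a double bond. That leaves C9, C1 and C7 as an unbroken chain of double bonds, with the furan ring still on C7. The methyl group and the other oxygen stay on S8. The step drawn here, read from left to right, is a [2,3] rearrangement of a propargyl sulfinate to an allenyl sulfone.

B: Where do the structures come from?

A: The saddle point and the minima on both sides were optimised at B3LYP-D3(BJ)/def2-SVP. At the saddle point the reacting atoms form a ring of five atoms. Then PBE0-D3(BJ)/def2-TZVP and ωB97X-D/6-311+G(d,p) enter as single points on those structures.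

B: So how high is the barrier, and how much of that number belongs to the level chosen?

A: Barriers are counted from the reactant at its lowest located minimum; unless something else is named they are given in electronic energy, in the gas phase, at B3LYP-D3(BJ)/def2-SVP. The starting figure for this rearrangement is a barrier of 35.0 kcal/mol in electronic energy above the reactant at its lowest located minimum at B3LYP-D3(BJ)/def2-SVP in the gas phase.

B: And the two single points?

A: The first of them gives a barrier of 29.6 kcal/mol in electronic energy above the reactant at its lowest located minimum at PBE0-D3(BJ)/def2-TZVP//B3LYP-D3(BJ)/def2-SVP in the gas phase. The second gives a barrier of 38.5 kcal/mol in electronic energy above the reactant at its lowest located minimum at ωB97X-D/6-311+G(d,p)//B3LYP-D3(BJ)/def2-SVP in the gas phase.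

B: What about the two ends of the step? Does the sulfone end lie above or below the sulfinate end?

A: The optimised minima give a reaction energy in electronic energy between the reactant and the product, each at its lowest located minimum at B3LYP-D3(BJ)/def2-SVP in the gas phase that comes to 0.9 kcal/mol. The first single point brings a reaction energy in electronic energy between the reactant and the product, each at its lowest located minimum at PBE0-D3(BJ)/def2-TZVP//B3LYP-D3(BJ)/def2-SVP in the gas phase that comes to -15.6 kcal/mol. The second brings a reaction energy in electronic energy between the reactant and the product, each at its lowest located minimum at ωB97X-D/6-311+G(d,p)//B3LYP-D3(BJ)/def2-SVP in the gas phase that comes to -2.2 kcal/mol.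

B: Back to the barrier: how far, and in which direction, does each single point stand from the starting figure?

A: Taking them in the same order, going from B3LYP-D3(BJ)/def2-SVP to PBE0-D3(BJ)/def2-TZVP//B3LYP-D3(BJ)/def2-SVP, in electronic energy in the gas phase, lowers the barrier, counted from the reactant at its lowest located minimum, by 5.4 kcal/mol. For the second, going from B3LYP-D3(BJ)/def2-SVP to ωB97X-D/6-311+G(d,p)//B3LYP-D3(BJ)/def2-SVP, in electronic energy in the gas phase, raises the barrier, counted from the reactant at its lowest located minimum, by 3.5 kcal/mol. Outside that comparison, for steps of this kind the more reliable ωB97M-V/def2-TZVP puts the reaction energy about 10 kcal/mol lower than ωB97X-D/6-311+G(d,p) does, which would make it about -12 kcal/mol for this step. ωB97M-V/def2-TZVP also gives this step a barrier of 34.8 kcal/mol.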